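In the reaction `C[C:3](Br)=[CH2:9].FC(F)(F)[C:2](=[O:5])[O:6][OH:4]>>C[C@@:3]1(Br)[CH2:9][O:4]1.FC(F)(F)[C:2]([OH:5])=[O:6]`, the alkene carbon C3 bears a bromine atom and a methyl group, and its partner C9 is an unsubstituted methylene end of the double bond. The other reactant is the peracid: C2 bears a trifluoromethyl group, is double-bonded to O5 and singly bonded to O6, and O6 is joined to O4 in the peroxide link, with H4 on the terminal oxygen O4. The step drawn here, read from left to right, is an epoxidation of an alkene by a peracid (the Prilezhaev reaction).

The atom handed to the alkene is O4, and it becomes attached to each alkene carbon: C9-O4 forms as a new bond, and C3-O4 forms as a new bond. On the peracid, O4-O6 breaks, which severs the peroxide link, and O4-H4 breaks in the same step. H4 stays on the peracid fragment, where H4-O5 forms as a new bond. In the alkene, C9-C3 drops to a single bond. In the peracid fragment, O6-C2 rises to a double bond and C2-O5 drops to a single bond. The bromine atom and the methyl group stay on C3, and the trifluoromethyl group stays on C2. New in the epoxide `C[C@@:3]1(Br)[CH2:9][O:4]1` is the three-membered ring of C3, C9 and O4; C3, drawn as a stereocentre, now bears bromine, methyl, the ring oxygen and the ring carbon, and C9 bears two hydrogens. The second product, `[O:6]=[C:2]([OH:5])C(F)(F)F`, is trifluoroacetic acid, with O6 as its carbonyl oxygen and the former H4 on O5.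

Gas phase, electronic energies, barriers from the separated molecules; the geometries come from B3LYP-D3(BJ)/def2-SVP. From B3LYP-D3(BJ)/def2-SVP to ωB97M-V/def2-TZVP this step's barrier goes from 9.2 kcal/mol to 20.3 kcal/mol: by +11.1 kcal/mol. In its class, 149 steps computed alike, the same change comes to +12.4 kcal/mol in the median and to between +10.9 kcal/mol and +13.4 kcal/mol in eight of ten: this step lies inside that span. Add the class's median to a barrier at B3LYP-D3(BJ)/def2-SVP: in eight of ten or more of these steps the sum lay within 1.5 kcal/mol of the barrier at ωB97M-V/def2-TZVP; on a next step of the class allow for as much. For this step the sum is 21.6 kcal/mol and the barrier at ωB97M-V/def2-TZVP 20.3 kcal/mol: 1.3 kcal/mol apart, within the allowance.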